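The drawing `COC(=O)C[N+:8](=[CH2:4])[O-:5].Fc1cc(F)cc([C:7]#[CH:3])c1>>COC(=O)C[N:8]1[CH2:4][C:7](c2cc(F)cc(F)c2)=[CH:3][O:5]1` shows which groups sit on the reacting atoms. In the first molecule, the methylene end C4 is double-bonded to N8. N8 carries the formal plus charge, the oxygen O5 with its formal minus charge, and a methylene linker to a methyl ester group. In the second molecule, C7 of the triple bond bears a phenyl ring with fluorine on both meta positions, and C3 bears only hydrogen.

Which bonds change? C4-C7 forms and O5-C3 forms. These two new bonds close a ring of five atoms in the product: N8, C4, C7, C3 and O5. C4-N8 drops to a single bond, and C7-C3 is a double bond in the product. The ester arm stays on N8 and the fluorinated ring stays on C7.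

As drawn, from left to right, this step is a 1,3-dipolar cycloaddition of a nitrone to an alkyne.

Where does the saddle point come from? It was optimised at B3LYP-D3(BJ)/def2-SVP in the gas phase, as were the minima on both sides. At the saddle point the reacting atoms form a ring of five atoms. Every other level here is a single point on those geometries. The level is B3LYP-D3(BJ)/def2-SVP in the gas phase, the energies are given in electronic energy and a barrier is counted from the separated molecules, unless something else is named.

What does each change of level do to the barrier? Take the dispersion term on its own: at B3LYP-D3(BJ)/def2-SVP, in electronic energy, the D3(BJ) dispersion term lowers the barrier, counted from the separated molecules, by 9.6 kcal/mol. Among the other levels, from B3LYP-D3(BJ)/def2-SVP to M06-2X/6-31G(d)//B3LYP-D3(BJ)/def2-SVP the barrier, counted from the separated molecules, rises by 2.0 kcal/mol; both barriers are in electronic energy in the gas phase. Next in line, from B3LYP-D3(BJ)/def2-SVP to PBE0-D3(BJ)/def2-SVP//B3LYP-D3(BJ)/def2-SVP the barrier, counted from the separated molecules, falls by 1.1 kcal/mol; both barriers are in electronic energy in the gas phase. Finally, from B3LYP-D3(BJ)/def2-SVP to ωB97X-D/6-311+G(d,p)//B3LYP-D3(BJ)/def2-SVP the barrier, counted from the separated molecules, rises by 6.4 kcal/mol; both barriers are in electronic energy in the gas phase.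

How high, then, is the barrier itself at each level? With the saddle point and the minima on both sides kept as optimised at B3LYP-D3(BJ)/def2-SVP, the barrier in electronic energy above the separated molecules in the gas phase comes to 4.1 kcal/mol at B3LYP-D3(BJ)/def2-SVP, 13.7 kcal/mol at B3LYP/def2-SVP, 6.1 kcal/mol at M06-2X/6-31G(d), 3.0 kcal/mol at PBE0-D3(BJ)/def2-SVP and 10.5 kcal/mol at ωB97X-D/6-311+G(d,p).

What does each level give for the two ends of the step? The step carries a -55.2 kcal/mol reaction energy between the separate, relaxed molecules of the two sides, in electronic energy at B3LYP-D3(BJ)/def2-SVP in the gas phase. Beside it stands a -48.4 kcal/mol reaction energy between the separate, relaxed molecules of the two sides, in electronic energy at B3LYP/def2-SVP//B3LYP-D3(BJ)/def2-SVP in the gas phase. Next comes a -60.4 kcal/mol reaction energy between the separate, relaxed molecules of the two sides, in electronic energy at M06-2X/6-31G(d)//B3LYP-D3(BJ)/def2-SVP in the gas phase. Then comes a -62.8 kcal/mol reaction energy between the separate, relaxed molecules of the two sides, in electronic energy at PBE0-D3(BJ)/def2-SVP//B3LYP-D3(BJ)/def2-SVP in the gas phase. The series closes with a -52.6 kcal/mol reaction energy between the separate, relaxed molecules of the two sides, in electronic energy at ωB97X-D/6-311+G(d,p)//B3LYP-D3(BJ)/def2-SVP in the gas phase.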